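`C=C/[CH:4]=[N+:3](/C)[O-:1].C[C:6](C(F)(F)F)=[CH2:7]>>C=C[C@@H:4]1[N:3](C)[O:1][C@@:6](C)(C(F)(F)F)[CH2:7]1`

`C=C/[CH:4]=[N+:3](/C)[O-:1].C[C:6](CO)=[CH2:7]>>C=C[C@@H:4]1[N:3](C)[O:1][C@@:6](C)(CO)[CH2:7]1`

The two reactions shown share their class: either one, taken from left to right as drawn, is a 1,3-dipolar cycloaddition of a nitrone to an alkene.

The trifluoromethyl member and the hydroxymethyl member have the same nitrone on the left-hand side: a double bond C4-N3, a methyl group on N3, an ethenyl group on C4, and O1 on N3, with a formal positive charge on N3 and a formal negative charge on O1. Its partner in each member is an alkene with a double bond C7-C6: C7 is a methylene end, and C6 carries a methyl group and the group that varies. On the right-hand side of each member stands a single molecule, with a five-membered ring of O1, N3, C4, C7 and C6. Two bonds form, C4-C7 and O1-C6. C4-N3 drops to a single bond and C7-C6 drops to a single bond; both double bonds are gone, and so are the two formal charges. The one group changed is the substituent on C6: a trifluoromethyl group in the trifluoromethyl member, a hydroxymethyl group in the hydroxymethyl member. On each side it is bonded directly to C6, an atom whose bonds change: on the left-hand side to the alkene carbon, on the right-hand side to the ring carbon that carries the new bond to O1.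

The level B3LYP-D3(BJ)/def2-SVP and the gas phase are common to the four reaction energies; right-hand side less left-hand side, taken between the separate, relaxed molecules of the two sides: that is either member's reaction energy; reaction energies are ranked with their signs, the more negative being the lower, and not ranked at 1.0 kcal/mol or less apart; reactants and products keep the structures optimised at B3LYP-D3(BJ)/def2-SVP, where their harmonic frequencies are computed as well; the zero-point-corrected energy of a molecule is its electronic energy together with what its harmonic vibrations hold at absolute zero.

In electronic energy the trifluoromethyl member shows a reaction energy of -26.6 kcal/mol, the hydroxymethyl member one of -28.3 kcal/mol, so that the hydroxymethyl member lies 1.7 kcal/mol lower.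

Taken in the zero-point-corrected energy, the reaction energy is -23.1 kcal/mol in the trifluoromethyl member's case and -24.3 kcal/mol in the hydroxymethyl member's, so that the hydroxymethyl member lies 1.2 kcal/mol lower.

On paper, the hydroxymethyl member's reaction forwards and the trifluoromethyl member's backwards add up to an exchange, whose energy is the hydroxymethyl member's reaction energy less the trifluoromethyl member's.

The trifluoromethyl member's reaction energy shifts by +3.5 kcal/mol between electronic energy and the zero-point-corrected energy; the hydroxymethyl member's shifts by +4.0 kcal/mol; the difference between the two changes by 0.5 kcal/mol, from -1.7 kcal/mol to -1.2 kcal/mol.

For this class the count runs over 542 pairs, which draw on 654 reactions: 0.3 kcal/mol is the median size of a difference's change, 4.2 kcal/mol that of a reaction energy's shift; in eight pairs out of ten the change is 0.5 kcal/mol or less; a lower member can be named in electronic energy in 389 pairs: in the zero-point-corrected energy the same member is lower in 383, the other in none, and the call is too close in 6; this pair is one of the pairs counted for the class.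

Looking ahead to the next pair of this class, the difference in electronic energy serves as the estimate in the zero-point-corrected energy, to within 0.5 kcal/mol eight times out of ten; of the 389 ranked pairs the ranking survives in 383; single reaction energies are shifted at least twice as much, 4.2 kcal/mol against 0.3 kcal/mol in the median; whether the harmonic treatment is right in itself, these counts do not say.

The rule, applied to this pair, misses by 0.5 kcal/mol, within the 0.5 kcal/mol allowed; the hydroxymethyl member stays the lower member, in electronic energy and in the zero-point-corrected energy.

How often such an estimate holds was counted on some computed cases of the class; for further cases it may hold less often.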